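`C[C@@H:5](C1OCCO1)[C:8](=O)[CH:7]=[N+:2]=[N-:3]>>C[C@@H:5](C1OCCO1)[CH:7]=[C:8]=O.[N:2]#[N:3]`

`COC(=O)O[C@@H:5](C)[C:8](=O)[CH:7]=[N+:2]=[N-:3]>>COC(=O)O[C@@H:5](C)[CH:7]=[C:8]=O.[N:2]#[N:3]`

As drawn, from left to right, either reaction is a Wolff rearrangement.

The single change between the two structures is the group on C5: the 1,3-dioxolan-2-yl member carries a 1,3-dioxolan-2-yl group there, the methoxycarbonyloxy member a methoxycarbonyloxy group. The 1,3-dioxolan-2-yl group is a saturated five-membered ring of three carbons and two oxygens, attached through the carbon that stands between the two oxygens. The methoxycarbonyloxy group is attached through an oxygen, which is bonded to a carbonyl carbon bearing a methoxy group. Each reactant is a diazo ketone: the carbonyl carbon C8 is bonded to C5 and to the diazo carbon C7, and C7 carries a hydrogen and the nitrogens N2 and N3. In both members C5 also bears a methyl group and a hydrogen. The same bonds change in both reactions: C5-C7 forms, and C5-C8 and C7-N2 break. The varied group therefore sits directly on C5, the atom shared by the forming C5-C7 and the breaking C5-C8. No bond inside either group forms or breaks. The products of each reaction are dinitrogen, in which N2-N3 rises to a triple bond, and a ketene, in which C8-C7 rises to a double bond.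

The zero of both barriers is the reactant at its lowest located minimum; each structure is the one optimised at B3LYP-D3(BJ)/def2-SVP, whatever the level of its energy; the kind of energy and the medium stay the same throughout: electronic energy, in the gas phase; two barriers that lie 1.0 kcal/mol or less apart count as too close to call.

At M06-2X/def2-TZVP, the 1,3-dioxolan-2-yl member has a barrier of 36.0 kcal/mol and the methoxycarbonyloxy member one of 40.2 kcal/mol; the gap is 4.2 kcal/mol, and the lower barrier is the 1,3-dioxolan-2-yl member's.

At ωB97M-V/def2-TZVP one finds a barrier of 31.6 kcal/mol for the 1,3-dioxolan-2-yl member and of 36.2 kcal/mol for the methoxycarbonyloxy member; between the two lies a gap of 4.6 kcal/mol, the 1,3-dioxolan-2-yl member being the lower.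

Going from M06-2X/def2-TZVP to ωB97M-V/def2-TZVP, the barrier of the 1,3-dioxolan-2-yl member moves by -4.4 kcal/mol, that of the methoxycarbonyloxy member by -4.0 kcal/mol; the gap, the methoxycarbonyloxy member's barrier less the 1,3-dioxolan-2-yl member's, goes from +4.2 kcal/mol to +4.6 kcal/mol: a move of 0.4 kcal/mol.

Over 135 counted pairs, made of 108 reactions of this class, a barrier's move has a median size of 4.1 kcal/mol, a gap's move one of 0.3 kcal/mol, and eight of ten gaps move by no more than 0.5 kcal/mol; the order that is called at M06-2X/def2-TZVP, in 82 pairs, stands at ωB97M-V/def2-TZVP in 81, is turned round in none and is too close to call in 1; this pair is one of those counted.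

As for a further pair of this class, the estimate of the gap at ωB97M-V/def2-TZVP is the gap at M06-2X/def2-TZVP, to within 0.5 kcal/mol in eight cases of ten; the barriers themselves move at least twice as far: 4.1 kcal/mol in the median against 0.3 kcal/mol; these numbers leave aside how near either level comes to the truth.

This pair's own move of the gap, 0.4 kcal/mol, lies within the 0.5 kcal/mol that covers eight cases of ten; the order of the two holds, with the 1,3-dioxolan-2-yl member the lower at M06-2X/def2-TZVP as at ωB97M-V/def2-TZVP.

How often such an estimate holds was counted on some computed cases of the class; for further cases it may hold less often.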